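The groups that matter in this case sit on or next to the reacting atoms, and the drawing shows where: `N#C[C:7]1=[CH:3]CC[CH:5]=[CH:1]1.O=[N+]([O-])[C:4]#[C:9]C(F)(F)F>>N#C[C:7]1=[CH:1][C@@H:5]2CC[C@H:3]1[C:9](C(F)(F)F)=[C:4]2[N+](=O)[O-]`. As drawn, from left to right, this step is a Diels-Alder reaction with an alkyne as the dienophile.

The left side holds two molecules. One is a six-membered carbocycle with two conjugated double bonds, C3-C7 and C1-C5, joined through the single bond C7-C1; two methylene groups link C3 to C5 across the remaining part of the ring. The cyano group stands on C7, an inner carbon of the diene and the direct neighbour of the end carbon C3. The two ends of the diene, C3 and C5, each bear one hydrogen and no substituent. The other molecule is an alkyne whose carbons are both substituted: a nitro group stands on C4 and a trifluoromethyl group on C9.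

The right side holds a single bridged bicyclic molecule. Two bonds form, C3-C9 and C5-C4. The carbon bearing the nitro group is now bonded to C5, the diene end remote from the cyano-bearing carbon, and the carbon bearing the trifluoromethyl group is bonded to C3, the end adjacent to it. C3-C7 drops to a single bond, C1-C5 drops to a single bond, and C7-C1 rises to a double bond. C9-C4, triple in the alkyne, is a double bond on the product side. The new six-membered ring runs through C3, C9, C4, C5, C1 and C7. C3 and C5 are the bridgeheads of the product, each drawn as a stereocentre of defined configuration.

Both reaction energies are differences between the separate, relaxed molecules of the two sides, product side less reactant side; the level is B3LYP-D3(BJ)/def2-SVP in the gas phase, for geometries and harmonic frequencies too; in this class two molecules become one. For this step the calculation gives a reaction energy of -74.0 kcal/mol in electronic energy and of -69.2 kcal/mol with zero-point energy: its correction is +4.8 kcal/mol. Every vibration keeps some energy even at absolute zero, its zero-point energy; one molecule made from two has more vibrations than the two had together. Whatever the class, over 22,029 computed steps in which two molecules become one, the largest with 28 non-hydrogen atoms, the median correction is +4.5 kcal/mol, four in five from +3.4 kcal/mol to +5.6 kcal/mol; for a step whose class is not counted, that gives: electronic reaction energy plus 4.5 kcal/mol, margin 1.1 kcal/mol. That margin comes from the classes counted, most of them cycloadditions, and holds less often outside them. Narrowed to this class (121 counted steps) the median correction is +4.5 kcal/mol and four in five fall between +3.7 kcal/mol and +5.2 kcal/mol; the step told here stands inside that range. For a further step of the class: add 4.5 kcal/mol to its electronic reaction energy to obtain the one with zero-point energy; margin 0.8 kcal/mol, that range's farthest reach from its median; the margins told here describe the correction's spread, not the reaction energy's accuracy. On this step the coarser rule gives -69.5 kcal/mol against -69.2 kcal/mol computed: 0.3 kcal/mol apart, inside the coarser rule's margin of 1.1 kcal/mol. The class's rule, worked likewise: -74.0 kcal/mol plus 4.5 kcal/mol gives -69.5 kcal/mol, 0.3 kcal/mol from the computed -69.2 kcal/mol, inside the class's margin of 0.8 kcal/mol; here the two rules come equally near.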